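`C/[N+:2]([CH2-:1])=[CH:6]/C.CO[CH:3]=[CH2:8]>>CO[C@@H:3]1[CH2:1][N:2](C)[C@@H:6](C)[CH2:8]1`

`C/[N+:2]([CH2-:1])=[CH:6]/C.C[CH:3]=[CH2:8]>>C[N:2]1[CH2:1][C@H:3](C)[CH2:8][C@H:6]1C`

Each of the two reactions drawn here, read from left to right, is a 1,3-dipolar cycloaddition of an azomethine ylide to an alkene.

The single change between the two structures lies on C3 of the alkene: the methoxy member carries a methoxy group there, the methyl member a methyl group. That group sits directly on an atom that gains a new bond. The other partner is identical in both members: an azomethine ylide, with a formal negative charge on the methylene carbon C1 and a formal positive charge on N2, which bears a methyl group and is double-bonded to C6, itself bearing a methyl group. The alkene is methyl vinyl ether in the methoxy member and propene in the methyl member; C8 is its unsubstituted methylene end. In both, C6-C8 and C1-C3 form, C6-N2 drops to a single bond and C8-C3 drops to a single bond; no bond breaks. The ring closed this way holds N2, C1, C3, C8 and C6: each product is a pyrrolidine with methyl groups on N2 and C6 and the varied group on C3.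

The geometries come from B3LYP-D3(BJ)/def2-SVP for both levels; both members' barriers are counted from the separated molecules; the barriers are given in electronic energy, in the gas phase; at 1.0 kcal/mol or less a gap counts as too close to call.

The methoxy member's barrier stands at 5.8 kcal/mol and the methyl member's at 3.1 kcal/mol at M06-2X/def2-TZVP; between the two lies a gap of 2.7 kcal/mol, the methyl member being the lower.

At ωB97M-V/def2-TZVP, the methoxy member has a barrier of 5.5 kcal/mol and the methyl member one of 3.4 kcal/mol; the methyl member's is the lower by 2.1 kcal/mol.

Set against M06-2X/def2-TZVP, ωB97M-V/def2-TZVP moves the methoxy member's barrier by -0.3 kcal/mol and the methyl member's by +0.3 kcal/mol; the methyl member's barrier less the methoxy member's makes a gap of -2.7 kcal/mol before the change and of -2.1 kcal/mol after, a move of 0.6 kcal/mol.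

Across 128 counted pairs of 141 reactions in this class, the sizes of the moves have these medians: 0.2 kcal/mol for a barrier, 0.2 kcal/mol for a gap; for eight of ten gaps the move is 0.4 kcal/mol or less; among the 89 pairs with a called gap at M06-2X/def2-TZVP the order is the same at ωB97M-V/def2-TZVP for 85, the other way round for none and too close to call for 4; the count takes in this pair too.

As for a further pair of this class, the gap at ωB97M-V/def2-TZVP is estimated as the gap at M06-2X/def2-TZVP, plus or minus 0.4 kcal/mol in eight cases of ten; the barriers themselves move no further in this class: 0.2 kcal/mol in the median against 0.2 kcal/mol; how true either level is lies outside these numbers.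

The gap of this pair moves by 0.6 kcal/mol, which lies beyond the 0.4 kcal/mol that covers eight cases of ten; the order of the two holds, with the methyl member the lower at M06-2X/def2-TZVP as at ωB97M-V/def2-TZVP.

How often such an estimate holds was counted on some computed cases of the class; for further cases it may hold less often.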